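Question: which bonds change in the step `C[Si](C)(C)C[C:3](=[CH2:1])[CH2:6][O:9][S@:7](C)=O>>C[Si](C)(C)C[C:3]([CH2:1][S@@:7](C)(=O)=[O:9])=[CH2:6]`, and what does the calculation give for its barrier? The bond to be made is C1-S7, and the bond to be broken is C6-O9. As drawn, from left to right, this step is a [2,3] rearrangement of an allyl sulfinate to an allyl sulfone. In the sulfinate, S7 carries a methyl group and a doubly bonded oxygen, and it is a stereocentre as drawn. Its third bond goes to O9, which is joined to the methylene carbon C6. C6 stands on C3, and C3 is doubly bonded to the terminal methylene carbon C1. C3 also carries a methylene group that bears a trimethylsilyl group. In the sulfone, S7 carries its methyl group, two doubly bonded oxygens, one of them O9, and C1. C1 is now a methylene carbon singly bonded to C3, and C6 is the terminal methylene carbon. C3-C6 rises to a double bond, C1-C3 drops to a single bond, and O9-S7 rises to a double bond. At the saddle point the reacting atoms C1, C3, C6, O9 and S7 form a ring of five atoms. The structures are the gas-phase ones throughout, and a solvent model is laid on them in single-point calculations; barriers are heights above the reactant at its lowest located minimum; one level serves throughout, B3LYP-D3(BJ)/def2-SVP, and the energies are electronic. From the gas phase to a conductor-like polarizable continuum model of toluene this step's barrier goes from 35.7 kcal/mol to 34.1 kcal/mol, a shift of -1.6 kcal/mol with the change of medium. Looking at all 96 counted steps of this class, the barrier shifts by a median of -1.7 kcal/mol, in eight of ten steps by -2.4 kcal/mol to -1.4 kcal/mol; this step belongs to those counted and lies within that span. Where a further step of this class comes in, the estimate of the barrier in the conductor-like model of toluene is the value in the gas phase less 1.7 kcal/mol, plus or minus 0.7 kcal/mol (so far does the span reach from its median); no error of a continuum model is in that margin, only the spread of the shift. With this step's own numbers the rule reads 35.7 kcal/mol less 1.7 kcal/mol, or 34.0 kcal/mol; the calculation in the conductor-like model of toluene gives 34.1 kcal/mol, a distance of 0.1 kcal/mol, inside the margin; without the 1.7 kcal/mol of the rule the gap is 1.6 kcal/mol.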